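`C[C@H:7]1[CH:5]=[C:3](F)[CH2:4][S:8]1(=O)=O>>C/[CH:7]=[CH:5]\[C:3](F)=[CH2:4].O=[S:8]=O`

`C[C@H:7]1[CH:5]=[C:3](C(F)(F)F)[CH2:4][S:8]1(=O)=O>>C/[CH:7]=[CH:5]\[C:3](C(F)(F)F)=[CH2:4].O=[S:8]=O`

The pair shown is made of two reactions of a single class: from left to right as drawn, a cheletropic loss of sulfur dioxide from a 3-sulfolene to a diene each time.

The fluoro member and the trifluoromethyl member share one ring and one pair of bond changes. On the left-hand side of each stands a single molecule: a five-membered ring of C7, C5, C3, C4 and S8, with two oxygen atoms on S8, a methyl group on C7 and a double bond between C5 and C3. On the right-hand side stand two molecules: an open-chain diene built on C7, C5, C3 and C4, and sulfur dioxide, which holds S8. Two bonds break: C7-S8 and C4-S8 are gone from the right-hand side, and the ring with them. C7-C5 rises to a double bond, C3-C4 rises to a double bond, and C5-C3 drops to a single bond. The one group changed is the group on C3: a fluorine atom in the fluoro member, a trifluoromethyl group in the trifluoromethyl member. On the left-hand side this group stands on a ring carbon, next to C4, which bears S8. On the right-hand side it stands on the same atom, C3, an inner carbon of the diene, directly on an atom of the bonds C3-C4 and C5-C3.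

Structures are not part of the comparison: reactants and products are those optimised at B3LYP-D3(BJ)/def2-SVP for both levels; two reaction energies within 1.0 kcal/mol of each other are too close to call; otherwise the more negative one is named as the lower; either member's reaction energy is a difference between the separate, relaxed molecules of the two sides: right-hand side less left-hand side; neither the kind of energy nor the medium changes: each number is an electronic reaction energy in the gas phase.

At B3LYP-D3(BJ)/def2-SVP the reaction energy of the fluoro member is 5.5 kcal/mol and that of the trifluoromethyl member 10.4 kcal/mol, so that the fluoro member lies 4.9 kcal/mol lower.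

The fluoro member has a reaction energy of 15.7 kcal/mol at ωB97M-V/def2-TZVP, the trifluoromethyl member one of 18.6 kcal/mol, so that the fluoro member lies 2.9 kcal/mol lower.

Subtracting the fluoro member's reaction energy from the trifluoromethyl member's gives the energy of a formal exchange: the trifluoromethyl member's reaction forwards, the fluoro member's backwards.

On going from B3LYP-D3(BJ)/def2-SVP to ωB97M-V/def2-TZVP the reaction energy of the fluoro member shifts by +10.2 kcal/mol, the one of the trifluoromethyl member by +8.2 kcal/mol; the difference was +4.9 kcal/mol and becomes +2.9 kcal/mol: a change of 2.0 kcal/mol.

For this class the count runs over 397 pairs, which draw on 293 reactions: the median shift of a reaction energy is 9.1 kcal/mol in size, the median change of a difference 0.7 kcal/mol; eight in ten differences change by 1.5 kcal/mol or less; a lower member is named at B3LYP-D3(BJ)/def2-SVP in 300 pairs; at ωB97M-V/def2-TZVP that member stays lower in 269, gives way in none, and the call is too close in 31; this pair was itself counted.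

For one more pair from the class, estimate the difference at ωB97M-V/def2-TZVP by the one at B3LYP-D3(BJ)/def2-SVP; eight times out of ten the two lie within 1.5 kcal/mol; in 269 of the 300 ranked pairs the lower member stays the same; for a single reaction energy the median shift is 9.1 kcal/mol, two times the difference's 0.7 kcal/mol or more; the accuracy of either level is not what these counts test.

In this pair the difference changes by 2.0 kcal/mol, outside the rule's 1.5 kcal/mol; and the fluoro member keeps the lower reaction energy from B3LYP-D3(BJ)/def2-SVP to ωB97M-V/def2-TZVP.

How often such an estimate holds was counted on some computed cases of the class; for further cases it may hold less often.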